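`O=[C:2]([CH:1]=[N+:5]=[N-:7])[CH2:4]CC1CCC1>>[N:7]#[N:5].O=[C:2]=[CH:1][CH2:4]CC1CCC1`

`O=[C:2]([CH:1]=[N+:5]=[N-:7])[CH2:4]CBr>>[N:7]#[N:5].O=[C:2]=[CH:1][CH2:4]CBr`

As drawn, from left to right, either reaction is a Wolff rearrangement.

The cyclobutyl member and the bromo member share one working end. Each starting molecule is a diazo ketone. Its ketone carbon, C2, carries the oxygen and has two carbon neighbours: the diazo carbon C1, which bears one hydrogen and the nitrogens N5 and N7, and the methylene carbon C4, which starts a chain. The bond changes are the same in both reactions. C4-C1 forms, C4-C2 breaks and C1-N5 breaks, and C2-C1 rises to a double bond and N5-N7 to a triple bond.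

The one difference lies at the other end of the chain. C4 is bonded to one other methylene carbon, which carries no label and neither makes nor breaks a bond. In the cyclobutyl member this carbon bears a cyclobutyl group, a saturated ring of four carbons. In the bromo member it bears a bromine atom. Either group sits on the carbon next to C4 and stays off the reacting atoms.

Each reaction gives two products. N5 and N7 leave as dinitrogen, and the rest of the molecule is a ketene, with the oxygen, C2 and C1 in a row and the chain on C1 through C4.

The numbers compared are electronic energies in the gas phase; each structure is the one optimised at B3LYP-D3(BJ)/def2-SVP, whatever the level of its energy; for either member a barrier is the height above the reactant at its lowest located minimum; no lower barrier is named where the two lie within 1.0 kcal/mol.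

The barriers at M06-2X/def2-TZVP are 37.4 kcal/mol for the cyclobutyl member and 38.5 kcal/mol for the bromo member: the cyclobutyl member has the lower barrier, by 1.1 kcal/mol.

At ωB97M-V/def2-TZVP the calculation gives 33.4 kcal/mol for the cyclobutyl member and 34.5 kcal/mol for the bromo member: the cyclobutyl member has the lower barrier, by 1.1 kcal/mol.

The cyclobutyl member's barrier moves by -4.0 kcal/mol from M06-2X/def2-TZVP to ωB97M-V/def2-TZVP, the bromo member's by -4.0 kcal/mol: taken as the bromo member's barrier less the cyclobutyl member's, the gap is +1.1 kcal/mol before the change and after, the same to the tenth.

For the 135 pairs counted in this class, which 108 reactions make up, a single barrier moves by a median of 4.1 kcal/mol, the gap of a pair by a median of 0.3 kcal/mol, signs left aside; eight of ten gaps stay within 0.5 kcal/mol; the order that is called at M06-2X/def2-TZVP, in 82 pairs, stands at ωB97M-V/def2-TZVP in 81, is turned round in none and is too close to call in 1; this pair is one of those counted.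

As for a further pair of this class, the gap at ωB97M-V/def2-TZVP is usually found within 0.5 kcal/mol of the gap at M06-2X/def2-TZVP; a single barrier is another matter: its median move, 4.1 kcal/mol, is at least twice the gap's, 0.3 kcal/mol; these numbers are on the change of level alone, not on how true either level is.

Worked on this pair: a move of 0.0 kcal/mol, within the allowance of 0.5 kcal/mol; and the order stands: the lower barrier is the cyclobutyl member's at M06-2X/def2-TZVP and at ωB97M-V/def2-TZVP.

How often such an estimate holds was counted on some computed cases of the class; for further cases it may hold less often.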